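To the forecaster, neither molecule in `CC[N:3]=[N+:7]=[N-:6].N#Cc1cccc([C:2]#[CH:5])c1>>CC[n:3]1[n:7][n:6][c:2](-c2cccc(C#N)c2)[cH:5]1` looked strongly polarized. The step drawn here, read from left to right, is a 1,3-dipolar cycloaddition of an azide to an alkyne. Partner A is `CC[N:3]=[N+:7]=[N-:6]`, which bears N3, N6 and N7, and partner B is `[CH:5]#[C:2]c1cccc(C#N)c1`, which bears C2 and C5.

What must change can be read off the drawing. N3 carries the ethyl group, N6 is the terminal nitrogen, and N7 stands between them. C5 carries the hydrogen of the alkyne and C2 carries the aryl ring, on which the cyano group stands meta to the alkyne. Two bonds form, N3-C5 and N6-C2. The product is a five-membered ring of N3, N7, N6, C2 and C5.

How high should the barrier be? The forecaster reasoned that a poorly polarized pair would have a large frontier orbital gap. It thought the cyano group would withdraw electrons only weakly and would lower the barrier very slightly. The ethyl group on N3 was thought to disfavour this path somewhat. The forecaster concluded that the two effects would roughly cancel.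

Which of the two forming bonds should stand shorter at the transition state? The forecaster reasoned that N3-C5 would be the more advanced bond. It argued that N3 would carry the larger orbital coefficient of the nucleophilic end of the dipole. It expected C5 to be the more electrophilic alkyne carbon, given the aryl conjugation at C2.

What should the transition state look like? The forecaster judged that both forming bonds would still be long compared with the product bonds. It expected the bending of the azide and the alkyne to be only partly developed. The forecaster concluded that the transition state would be central.

At the saddle point the reacting atoms form a ring of five atoms, and the optimised structure has a single imaginary frequency of 421i cm-1. The path has a single stage.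

On the bond to the terminal carbon, the calculation finds an N3-C5 distance of 2.13 Å at the transition state, and the forecast of 2.15 Å for N3-C5 proved 0.02 Å too long, which counts as a hit. The path ends with an N3-C5 distance of 1.36 Å at the product end of the path.

The other new bond shows an N6-C2 distance of 2.28 Å at the transition state. The forecast of 2.30 Å for N6-C2 proved 0.02 Å too long, which counts as a hit. The path ends with an N6-C2 distance of 1.37 Å at the product end of the path.

How far have the bonds come at the saddle point? The charges are IAO charges and the bond orders are of Wiberg's kind, in the IAO basis, at B3LYP-D3(BJ)/def2-SVP. The new bonds stand with an N3-C5 bond order of 0.30 at the transition state and an N6-C2 bond order of 0.26. The bonds of the two partners show an N3-N7 bond order of 1.46, an N7-N6 bond order of 2.15 and a C5-C2 bond order of 2.49. N3-C5 stands at 24% of its change in bond order, and N6-C2 stands at 19% of its change in bond order. N3-C5 and N6-C2 are about equally far along at the transition state. On average the two forming bonds stand at 21% of their change in bond order at the transition state. The blind forecast that the transition state would be central does not hold: this is an early transition state.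

Has charge passed between the partners at this point? Partner A has given up 0.05 e of charge at the transition state, and partner B has taken up 0.05 e of charge at the transition state.

What remains is the energy. Unless something else is named, an energy here is an electronic energy at ωB97M-V/def2-TZVP on geometries from B3LYP-D3(BJ)/def2-SVP in the gas phase and a barrier is counted from the complex of the two partners. Over the whole step, the calculation gives a -73.0 kcal/mol reaction energy between the minima at the two ends of the path, in electronic energy at ωB97M-V/def2-TZVP//B3LYP-D3(BJ)/def2-SVP in the gas phase.

Into what parts does the energy of the saddle point divide? The 16.9 kcal/mol of electronic energy to distort partner A, the 9.2 kcal/mol of electronic energy to distort partner B and the electronic interaction energy of -12.4 kcal/mol between them add up to the barrier of 13.7 kcal/mol in electronic energy above the separated molecules at B3LYP-D3(BJ)/def2-SVP in the gas phase.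

Finally, the saddle point presents a 22.8 kcal/mol barrier above the complex of the two partners, in electronic energy at ωB97M-V/def2-TZVP//B3LYP-D3(BJ)/def2-SVP in the gas phase. The blind forecast of 25.0 kcal/mol for the barrier in electronic energy above the complex of the two partners at ωB97M-V/def2-TZVP//B3LYP-D3(BJ)/def2-SVP in the gas phase proved 2.2 kcal/mol too high.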